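No energy, length or charge from the calculation reached the forecaster. It had the drawn structures, the bonds that change, the level and the question. The step as drawn is `C/[CH:3]=[CH:1]/[CH:7]=[CH:8]/C.C1CC([CH:2]=[O:9])C1>>C[C@H:3]1[CH:1]=[CH:7][C@@H:8](C)[O:9][C@H:2]1C1CCC1`. As drawn, from left to right, this step is a hetero-Diels-Alder reaction of a diene with a heterodienophile. Partner A is `C/[CH:3]=[CH:1]/[CH:7]=[CH:8]/C`, which bears C1, C3, C7 and C8, and partner B is `[O:9]=[CH:2]C1CCC1`, which bears C2 and O9.

Reading the drawing, C3 and C8 are the two ends of the diene chain, and each carries a methyl group. C2 is the carbonyl carbon of an aldehyde, and it carries the cyclobutyl ring. Two bonds form, C3-C2 and C8-O9, and they close a six-membered ring that holds one oxygen. C1-C7 rises to a double bond, while C3-C1, C7-C8 and C2-O9 each drop to a single bond.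

The forecaster reasoned that neither partner was activated. It argued that a saturated ring would give the carbonyl no extra pull. The forecaster concluded that the frontier orbitals would pair poorly and that this should push the barrier up. The forecaster reasoned that C2 would be the electrophilic end and C3 the nucleophilic one, so C3-C2 should be the shorter distance. It argued that oxygen would be a poorer partner at this stage and that the methyl group on C8 would add some resistance, so C8-O9 should stay the longer one. It thought both bonds would be partly formed and that the diene would have only begun to lose its conjugation, so the transition state should be central.

Now the calculation, and the height of the climb comes before anything else. Unless the sentence names something else, read every energy as electronic energy at ωB97M-V/def2-TZVP on geometries from B3LYP-D3(BJ)/def2-SVP in the gas phase and every barrier as measured from the separated molecules. One figure for the climb is a barrier of 17.6 kcal/mol at B3LYP-D3(BJ)/def2-SVP in the gas phase, in electronic energy, above the separated molecules. The figure to hold on to is a barrier of 22.5 kcal/mol at ωB97M-V/def2-TZVP//B3LYP-D3(BJ)/def2-SVP in the gas phase, in electronic energy, above the separated molecules. The blind forecast of 28.0 kcal/mol for the barrier in electronic energy above the separated molecules at ωB97M-V/def2-TZVP//B3LYP-D3(BJ)/def2-SVP in the gas phase turned out 5.5 kcal/mol too high.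

Both molecules pay to change shape on the way up. The electronic distortion energy of partner B at B3LYP-D3(BJ)/def2-SVP in the gas phase, 14.9 kcal/mol, is smaller than that of partner A, 28.2 kcal/mol. Set against that stands an electronic interaction energy of -25.4 kcal/mol between the two distorted partners at the transition state at B3LYP-D3(BJ)/def2-SVP in the gas phase. Over the whole path the balance is a -27.0 kcal/mol reaction energy at ωB97M-V/def2-TZVP//B3LYP-D3(BJ)/def2-SVP in the gas phase, in electronic energy, between the separate, relaxed molecules of the two sides.

Turning to the frontier orbitals, the gap from the HOMO of partner A to the LUMO of partner B at B3LYP-D3(BJ)/def2-SVP, 5.2 eV, is smaller than the gap from the HOMO of partner B to the LUMO of partner A at B3LYP-D3(BJ)/def2-SVP, 6.3 eV. Charges are IAO charges and bond orders are Wiberg bond orders in the IAO basis, at B3LYP-D3(BJ)/def2-SVP. Between the two molecules, partner A has given up 0.23 e of charge at the transition state, and partner B has taken up 0.23 e of charge at the transition state. At the oxygen end of the new ring, the calculation has C8 with a charge of -0.11 e at the reactant end of the path and then C8 with a charge of 0.04 e at the transition state.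

Next comes the geometry of the saddle point, a structure with a single imaginary frequency of 519i cm-1. The optimised structure has C3-C2 at 2.04 Å at the transition state. The forecast of 2.10 Å for C3-C2 turned out 0.06 Å too long, which counts as a hit. The other forming bond comes in with C8-O9 at 2.01 Å. The forecast of 2.35 Å for C8-O9 turned out 0.34 Å too long. The product has C3-C2 at 1.55 Å at the product end of the path and C8-O9 at 1.43 Å.

How far have the bonds come at the saddle point? The two new bonds stand at a C3-C2 bond order of 0.47 at the transition state and a C8-O9 bond order of 0.36. Along the diene chain the same structure has a C3-C1 bond order of 1.36, a C1-C7 bond order of 1.45 and a C7-C8 bond order of 1.41. The carbonyl of partner B shows a C2-O9 bond order of 1.40. C3-C2 has covered 49% of the way to its product bond order, and C8-O9 has covered 38% of the way to its product bond order. The two forming bonds have made 43% of their change in bond order on average, with a synchronicity of 0.87 at the transition state. The blind forecast that the transition state would be central holds: the saddle point is central.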